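`C/[CH:6]=[CH:4]/[O:7][CH2:5][CH:3]=[CH2:2]`

Look with me at the ring of atoms in which the bonds change: C6, C4, O7, C5, C3 and C2. At the saddle point these reacting atoms form a ring of six, and its shape is a boat. You can trace it in the labelled reactant, `C/[CH:6]=[CH:4]/[O:7][CH2:5][CH:3]=[CH2:2]`. There the chain runs from C6 through C4 to O7, on to C5, then C3, then C2, and the two ends, C6 and C2, carry no bond to each other.

What has to happen to reach `C[C@H:6]([CH2:2][CH:3]=[CH2:5])[CH:4]=[O:7]`? C6-C2 forms. O7-C5 breaks. C4-O7 rises to a double bond, and so the oxygen ends up in an aldehyde group. C5-C3 rises to a double bond as well. C6-C4 drops to a single bond, and C3-C2 drops to a single bond. One bond made, one bond broken, four that change their order, all in the same step.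

Now to the energies, and here you need a convention: what follows is electronic energy at B3LYP-D3(BJ)/def2-SVP in the gas phase wherever nothing else is named, with each barrier counted from the reactant at its lowest located minimum. The saddle point and the minima on both sides were optimised at B3LYP-D3(BJ)/def2-SVP, and every other level was applied to those structures as they stand.

So what is open? How does the barrier of this step differ once you keep the method and change to the other basis set? And how does it differ at the second of the other levels?

Take the shifts in that order. For the change of basis set, the calculation finds that going from B3LYP-D3(BJ)/def2-SVP to B3LYP-D3(BJ)/def2-TZVP//B3LYP-D3(BJ)/def2-SVP, in electronic energy in the gas phase, lowers the barrier, counted from the reactant at its lowest located minimum, by 1.9 kcal/mol. And the other level? Here going from B3LYP-D3(BJ)/def2-SVP to ωB97X-D/def2-TZVP//B3LYP-D3(BJ)/def2-SVP, in electronic energy in the gas phase, raises the barrier, counted from the reactant at its lowest located minimum, by 5.8 kcal/mol.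

With the shifts in hand, you can meet the barriers themselves, in the same order of levels: keeping the structures of the saddle point and of the minima on both sides as B3LYP-D3(BJ)/def2-SVP gave them, the barrier in electronic energy above the reactant at its lowest located minimum in the gas phase is 31.3 kcal/mol at B3LYP-D3(BJ)/def2-SVP, 29.4 kcal/mol at B3LYP-D3(BJ)/def2-TZVP and 37.1 kcal/mol at ωB97X-D/def2-TZVP.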